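Student: If you see only the drawn structures of this loss of dihydrogen, what can you say about its saddle point, and how high is the barrier?

Tutor: Let me take you through what a forecaster thought who saw nothing but the structures. The forecaster pictured a closed ring of four atoms in which both hydrogens change partners at once. It reasoned that such a ring would force bent partial bonds. It also reasoned that two strong bonds would be largely given up while the new bond between the hydrogens would be only partly made. The climb should therefore be costly, in the forecaster's view. Against that, the forecaster argued that the polarity would be the helpful one, with a hydridic hydrogen on carbon meeting a protic hydrogen on oxygen. The forecaster thought that the lone pairs of the remaining hydroxyl oxygen could steady the growing carbonyl character at the carbon. The forecaster assumed that the amino group and the dimethylamino group, both on the carbon next door, would make the hydrogen on carbon somewhat more hydridic. The barrier was expected to come out under that of a simple alcohol losing dihydrogen. For the geometry, the forecaster expected the two hydrogens to be close to one another at the saddle point. It expected the bond from oxygen to its hydrogen to be stretched beyond its normal length but not severed. On position, the forecaster judged that the transition state would be central.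

Now the structures themselves. The reactant is `CN(C)C(N)[CH:7](O)[OH:3]`. C7 carries two hydroxyl groups, the hydrogen H7 and the carbon that bears the amino and dimethylamino groups. The products are `CN(C)C(N)[C:7](O)=[O:3]` and `[H][H]`. Between these pictures C7-H7 breaks, O3-H3 breaks, H3-H7 forms, and C7-O3 rises to a double bond. The four reacting atoms C7, O3, H3 and H7 make up the ring.

What does that ring look like at the saddle point? The calculation gives lengths of 1.07 Å for H3-H7 and 1.61 Å for C7-H7 and 1.27 Å for O3-H3 at the transition state. A word on terms comes next: by bond order is meant the Wiberg bond order in the IAO basis, by charge the IAO charge, at B3LYP-D3(BJ)/def2-SVP on the data set's geometries. With that settled, the calculation gives H3-H7 with a bond order of 0.31 at the transition state, C7-H7 with a bond order of 0.32 and O3-H3 with a bond order of 0.32. The carbon-oxygen bond of the ring appears as C7-O3 with a bond order of 1.18. On how far each bond has come: C7-H7 has made 65% of its change in bond order, and O3-H3 has made 62% of its change in bond order. For the new bond, H3-H7 has made 31% of its change in bond order. Over the three, the three forming and breaking bonds have made 53% of their change in bond order on average, and the calculation gives a synchronicity of 0.79 at the transition state. You asked about polarity as well. The calculation finds H7 with a charge of -0.21 e at the transition state and H3 with a charge of 0.31 e. The two heavy atoms of the ring appear as C7 with a charge of 0.52 e and O3 with a charge of -0.61 e.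

Now to the energies, and a convention is needed for them: the level is B3LYP-D3/TZVP in the gas phase and the energies are given in electronic energy, unless something else is named; a barrier is counted from the reactant as the data set optimised it on its own. The energies are the RGD1 data set's own, at B3LYP-D3/TZVP; the set assigned the saddle point to this reaction with a trained classifier and reports no path followed from it at a DFT level; bond orders and charges are ours, at B3LYP-D3(BJ)/def2-SVP on the data set's geometries. For the forward step the calculation gives a barrier in electronic energy at B3LYP-D3/TZVP in the gas phase (above the reactant as the data set optimised it on its own) that comes to 83.6 kcal/mol. Between the two sides it gives a reaction energy in electronic energy at B3LYP-D3/TZVP in the gas phase (between the molecules of the two sides, each as the data set optimised it on its own) that comes to 8.8 kcal/mol. For the way back it gives a reverse barrier in electronic energy at B3LYP-D3/TZVP in the gas phase (above the separate products, each as the data set optimised it on its own) that comes to 74.9 kcal/mol.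

That leaves the verdicts, item by item. On the height of the climb: the blind forecast of 78.0 kcal/mol for the barrier in electronic energy at B3LYP-D3/TZVP in the gas phase (above the reactant as the data set optimised it on its own) lies 5.6 kcal/mol under the calculated value. On the distance between the two hydrogens: the blind forecast of 0.95 Å for H3-H7 at the transition state is 0.12 Å shorter than the calculated value and counts as a hit. On the bond from oxygen to hydrogen: the forecast of 1.35 Å for O3-H3 is 0.08 Å longer than the calculated value and counts as a hit. On the position of the saddle point: the blind forecast that the transition state would be central holds: the saddle point is central.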